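`C/[CH:3]=[CH:2]/[CH2:9][CH2:4]/[CH:7]=[CH:8]/CO`

How high is the barrier of this rearrangement, and how far does that number differ from one surrounding to another?

Start with the ring of six reacting atoms at the transition state, a chair made of C3, C2, C9, C4, C7 and C8, and with the reaction as drawn: `C/[CH:3]=[CH:2]/[CH2:9][CH2:4]/[CH:7]=[CH:8]/CO>>C[C@@H:3]([CH:2]=[CH2:9])[C@@H:8](CO)[CH:7]=[CH2:4]`. Take the left side slowly, as an open chain. A methyl group stands on C3, and C3 is double-bonded to C2. C2 is joined to the methylene carbon C9, C9 to the methylene carbon C4, and C4 to C7. C7 is double-bonded to C8, and C8 carries the hydroxymethyl group. Two double bonds therefore stand at the two ends of a stretch of six carbons, with the single bond C9-C4 in its middle.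

Now walk around the ring. The end carbons C3 and C8 are the pair to join: C3-C8 forms, and C9-C4 breaks. On one arm C2-C9 rises to a double bond and C3-C2 drops to a single bond. On the other arm C4-C7 rises to a double bond and C7-C8 drops to a single bond. One bond forms, one breaks, and the count of double bonds stays at two. The methyl and hydroxymethyl groups stand outside the ring of reacting atoms.

The right side, `[CH2:4]=[CH:7][C@H:8](CO)[C@@H:3](C)[CH:2]=[CH2:9]`, is again an open chain. C3 holds the methyl group and a vinyl group ending in C9, and C8 holds the hydroxymethyl group and a vinyl group ending in C4. Both C3 and C8 are stereocentres as drawn.

Now to the height of that saddle point. Energies are electronic, at B3LYP-D3(BJ)/def2-SVP; the barrier is counted from the minimum at the reactant end of the path; each number in a solvent rests on single points at the gas-phase geometries and is set against the gas phase; 0.5 kcal/mol or less counts as about the same. The calculation gives a barrier of 34.3 kcal/mol in the gas phase for this step. Acetonitrile raises the barrier by 0.4 kcal/mol in the conductor-like model and raises it by 1.1 kcal/mol in SMD: the first counts as about the same as in the gas phase. Toluene raises the barrier by 0.2 kcal/mol in the conductor-like model and raises it by 1.2 kcal/mol in SMD: the first counts as about the same as in the gas phase. Acetonitrile and toluene leave the barrier about where the other does, 0.2 kcal/mol apart, both in the conductor-like model. The charges are IAO charges. The labelled atoms are the six carbons C3, C2, C9, C4, C7 and C8 of the chain as drawn, where C3-C8 forms, C9-C4 breaks, C2-C9 and C4-C7 rise to double bonds, and C3-C2 and C7-C8 drop to single bonds. Signs aside, the labelled atoms bear about as much charge at the transition state as at the reactant end of the path. Of every 100 steps computed alike whose labelled atoms bear about as much charge, signs aside, at the transition state, acetonitrile in the conductor-like model lowers the barrier in 47, leaves it about the same in 35 and raises it in 18: this step is one of the 35 with about the same barrier; in SMD acetonitrile raises this step's barrier.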